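On the diene `[CH2:1]=[CH:4][C:7](=[CH2:9])OC` a methoxy group sits on the inner carbon C7. In the diene `C=CC(=C)F` a fluorine sits on that same carbon, and nothing else differs. Both meet `O=C1C=CC(=O)[C:2](Cl)=[CH:5]1`, whose chlorine sits on C2 while its neighbour C5 bears a hydrogen. Drawn out for the methoxy member, the reaction is `CO[C:7]([CH:4]=[CH2:1])=[CH2:9].O=C1C=CC(=O)[CH:5]=[C:2]1Cl>>CO[C:7]1=[CH:4][CH2:1][C@@:2]2(Cl)C(=O)C=CC(=O)[C@H:5]2[CH2:9]1`. Two bonds form, C1-C2 and C9-C5. C4-C7 rises to a double bond, while C1-C4, C7-C9 and C2-C5 each drop to a single bond. The varied group stands on an atom that gains neither new bond, right beside C9, with C4 between it and C1.

The forecaster reasoned that the methoxy oxygen would pass electron density into the diene and toward its termini. The forecaster thought that fluorine would donate poorly and that its inductive pull would largely cancel that donation. The forecaster reasoned that any mismatch of position would touch both members alike and would only dampen the advantage. The forecaster expected the methoxy member to have the lower barrier, and it expected the gap to be clear.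

For the numbers, the setting, unless another is named: electronic energy, ωB97M-V/def2-TZVP//B3LYP-D3(BJ)/def2-SVP, the gas phase; a barrier is measured from the separated molecules. The members are compared by their exo transition states, and the endo ones are left out. The blind forecast that the methoxy member would have the lower barrier holds: the barrier in electronic energy above the separated molecules at ωB97M-V/def2-TZVP//B3LYP-D3(BJ)/def2-SVP in the gas phase for the methoxy member, 17.7 kcal/mol, is lower than that for the fluoro member, 18.8 kcal/mol. Put as one figure, the barrier in electronic energy above the separated molecules at ωB97M-V/def2-TZVP//B3LYP-D3(BJ)/def2-SVP in the gas phase of the methoxy member lies 1.1 kcal/mol below that of the fluoro member. On that gap, the blind forecast of 3.0 kcal/mol for the gap by which the methoxy member would lie below the other, both barriers taken in electronic energy above the separated molecules at ωB97M-V/def2-TZVP//B3LYP-D3(BJ)/def2-SVP in the gas phase, came out 1.9 kcal/mol too large, which counts as a hit.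

The group stands on C7, and C9 is its neighbour. The bond to look at now is the one that C9 makes. C9-C5 at the transition state of the fluoro member, 2.13 Å, is longer than that bond at the transition state of the methoxy member, 2.00 Å. Out at the other end of the diene, C1-C2 at the transition state of the fluoro member, 2.36 Å, is shorter than that bond at the transition state of the methoxy member, 2.52 Å.

For how far each bond has come, by bond order is meant the Wiberg bond order in the IAO basis, at B3LYP-D3(BJ)/def2-SVP. At the transition state of the methoxy member, C9-C5 is further along than C1-C2. Across the pair of new bonds, the mean share of their change in bond order that the two forming bonds have made at the transition state of the fluoro member, 36%, and that at the transition state of the methoxy member, 37%, are about the same. As for how evenly the two bonds build, the synchronicity at the transition state of the methoxy member, 0.59, is smaller than that at the transition state of the fluoro member, 0.81. On the position along the path, the transition state is early in both members.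

At the end of the path stands a reaction energy of -46.1 kcal/mol in electronic energy between the separate, relaxed molecules of the two sides at ωB97M-V/def2-TZVP//B3LYP-D3(BJ)/def2-SVP in the gas phase for the methoxy member. Beside it stands a reaction energy of -45.1 kcal/mol in electronic energy between the separate, relaxed molecules of the two sides at ωB97M-V/def2-TZVP//B3LYP-D3(BJ)/def2-SVP in the gas phase for the fluoro member.

Does the C9-C5 distance at the transition state go along with the barrier here?

In this pair the lower barrier in electronic energy above the separated molecules at ωB97M-V/def2-TZVP//B3LYP-D3(BJ)/def2-SVP in the gas phase goes with the shorter C9-C5 distance at the transition state.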